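Start with the groups on the reacting atoms in the reaction as drawn: `C/[CH:2]=[N+:1](/C)[O-:9].C/[N:6]=[CH:8]/CC(F)F>>C[C@H:2]1[N:1](C)[O:9][N:6](C)[C@H:8]1CC(F)F`. What do you see on the left-hand molecule? C2 carries a methyl group and one hydrogen and is double-bonded to N1, while N1 carries a methyl group and O9, with the formal positive charge on N1 and the formal negative charge on O9. And on the right-hand molecule? N6 carries a methyl group and is double-bonded to C8, while C8 carries one hydrogen and a methylene group, whose neighbouring carbon holds two fluorines. As drawn, from left to right, this step is a 1,3-dipolar cycloaddition of a nitrone to an imine. This way round is one of two ways in which these two partners could add; calculation alone does not settle which way such partners take in an experiment. Which bonds change, and between which atoms? Two bonds form, C2-C8 and O9-N6. C2-N1 drops to a single bond, and C8-N6 drops to a single bond. What is new in the product? You now have a five-membered ring of C2, C8, N6, O9 and N1, and the formal charges on N1 and O9 are gone. Geometries from B3LYP-D3(BJ)/def2-SVP; on them electronic energies in the gas phase, barriers from the separated molecules. At B3LYP-D3(BJ)/def2-SVP this step's barrier is 22.4 kcal/mol, at ωB97M-V/def2-TZVP 29.6 kcal/mol: a move by +7.2 kcal/mol. That move has a median of +3.3 kcal/mol in its class (65 steps computed alike) and runs from +2.1 kcal/mol to +4.5 kcal/mol in eight of ten: this step lies over the upper end of that span. Take the barrier at B3LYP-D3(BJ)/def2-SVP of a next step computed alike and add the median of its class; the barrier at ωB97M-V/def2-TZVP should lie within 1.2 kcal/mol of that: eight of ten or more of the steps counted came within the allowance. Left as it stands, this step's 22.4 kcal/mol at B3LYP-D3(BJ)/def2-SVP lies 7.2 kcal/mol from its barrier at ωB97M-V/def2-TZVP; the sum with the median, 25.7 kcal/mol, is 3.9 kcal/mol off, outside the allowance. This step does not belong to the 65 steps counted.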